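The same bonds stand on both sides of the step in `CN(C)C[c:8]1cccc[c:3]1[N:4]([CH3:1])[C:6](=[O:5])[CH2:7][n:2]1c(=O)oc2ccc(-c3ccccc3)cc21`: the benzoxazolone ring system with its phenyl group, the methylene carbon C7 tying ring nitrogen N2 to the carbonyl carbon C6, and the benzene ring whose carbon C8, next to C3, carries the dimethylaminomethyl group. Geometries and energies come from OrbMol v2, a neural network potential. The task is to follow the geometry along this path, reading each feature from the drawing outward. The step is a rotation about the carbon-nitrogen bond of an N-aryl amide. Nitrogen N4 holds the methyl carbon C1, the ring carbon C3 and the carbonyl carbon C6. At the far end of the moving bond, C6 holds the oxygen O5 and the methylene carbon C7. The benzene ring therefore rides on N4, and the benzoxazolone unit hangs from C7.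

The drawing leaves several questions open. Which group on N4 faces O5 in each minimum? How do the groups on N4 pass the carbonyl on the way between them? Does N4 keep its bonds in one plane while the bond turns? Does the benzene ring hold its tilt against the amide? Does the far end of the chain stay still? How high is the pass?

An answer begins with the groups on N4. At the start C1 stands on the side of O5, and at the end C3 does. The torsion O5-C6-N4-C1 is about -5° at the start, 61° at the saddle point and about -170° at the end. The dihedral angle O5-C6-N4-C3 goes from about 175° at the start to -66° at the saddle point and to about -15° at the end. At the saddle point C1 and C3 straddle the carbonyl plane and lean toward O5.

Next come the bond itself and its nitrogen. C6-N4 is 1.36 Å at the start, 1.45 Å at the saddle point and 1.37 Å at the end. The angle sum at N4 reads about 335° at the saddle point, against 360° at the start and 356° at the end.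

The substituents on each end of the bond complete the account of the shape. The tilt about C3-N4, counted from flat, moves from about 85° through about 55° at the saddle point to about 65°. On the carbonyl side, the chain leading to the benzoxazolone takes part in the motion. The group joined through C6-C7 turns as well. At the start the torsion angle N4-C6-C7-N2 is about -60°, at the saddle point -177°, at the end about 180°.

The energies complete the answer. Barriers are measured from the starting minimum and given as gas-phase electronic energy. The climb from the first minimum takes a barrier of 19.7 kcal/mol. Only one starting conformer was followed. The profile also carries a barrier of 15.1 kcal/mol for the way back. The potential was trained to reproduce ωB97M-V/def2-TZVPD results. On the same scale, the second minimum sits 4.6 kcal/mol above the first. A second saddle point, with the pyramid at nitrogen inverted, was not sought.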